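Which groups sit on the reacting atoms can be read straight from the drawing of the step, `C[Si](C)(C)C[C:3]1=[CH:7][C@@H:4](C)[C:5](=[O:2])[CH2:1]1>>C[Si](C)(C)C[C:3](/[CH:7]=[CH:4]\C)=[CH2:1].[C-:5]#[O+:2]`. The reactant is a ketone in a five-membered ring, whose atoms in order are C5, C1, C3, C7 and C4. C5 is the carbonyl carbon, double-bonded to O2, and the two ring carbons on either side of it differ. C1 is a methylene carbon with two hydrogens and no other group. C4 has one hydrogen and a methyl group, and it is the one stereocentre of the molecule. The ring's carbon-carbon double bond joins C3 and C7, the two ring atoms that are not bonded to C5. C7 has one hydrogen. C3 has the trimethylsilylmethyl group, so the silicon stands one carbon away from the ring. C1 is bonded to C3 and C4 is bonded to C7, which places each carbon attached to C5 next to one end of the double bond.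

The right-hand side of the arrow shows carbon monoxide, made of C5 and O2, and an open chain of the four remaining ring carbons. C4-C5 breaks and C1-C5 breaks, and no new bond forms between any two atoms. C3-C1 rises to a double bond, C4-C7 rises to a double bond and C7-C3 drops to a single bond. C5-O2 is a double bond in the ketone and is drawn as a triple bond in carbon monoxide, with a formal negative charge on C5 and a formal positive charge on O2. The chain is a diene running C1, C3, C7, C4, with a terminal methylene at C1, the methyl group on C4 and the trimethylsilylmethyl group still on C3. Across C4-C7 the drawing places C3 and the methyl group cis. What remains to be asked is the height of the barrier on the way to these two products.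

Energies are electronic, at B3LYP-D3(BJ)/def2-SVP; the barrier is counted from the minimum at the reactant end of the path; each number in a solvent rests on single points at the gas-phase geometries and is set against the gas phase; 0.5 kcal/mol or less counts as about the same. For this loss of carbon monoxide the calculation finds a barrier of 55.2 kcal/mol in the gas phase. For acetonitrile, the conductor-like model raises the barrier by 2.3 kcal/mol; SMD raises it by 3.6 kcal/mol. For toluene, the conductor-like model raises the barrier by 1.3 kcal/mol; SMD raises it by 2.9 kcal/mol. In the conductor-like model the barrier comes out 1.0 kcal/mol higher in acetonitrile than in toluene. By charge is meant the IAO charge. The labelled atoms as drawn are the ring atoms C1, C3, C4, C5 and C7 and the carbonyl oxygen O2, and the bonds that change at them are C4-C5 and C1-C5, which break, and C4-C7, C3-C1, C7-C3 and C5-O2, which change in order. Signs aside, the labelled atoms bear 0.42 e less charge at the transition state than at the reactant end of the path. Of every 100 steps computed alike whose labelled atoms bear over 0.10 e less charge, signs aside, at the transition state, acetonitrile in the conductor-like model lowers the barrier in 31, leaves it about the same in 35 and raises it in 34: this step is one of the 34 with the higher barrier; in SMD acetonitrile raises this step's barrier.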